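What has to be known first is what sits on the reacting atoms. The azide is `N#Cc1cccc([N:3]=[N+:7]=[N-:2])c1`: N3 carries the aryl ring with its cyano group, N7 stands in the middle of the chain, and N2 is the bare terminal nitrogen. The alkene is `CS(=O)(=O)[C:8](C)=[CH2:4]`: C8 carries a methyl group and the methylsulfonyl group, and C4 is a methylene end.

Which atoms can meet? Two orientations are open. In the substituted carbon at terminal nitrogen path, N3-C4 and N2-C8 form: `N#Cc1cccc([N:3]=[N+:7]=[N-:2])c1.CS(=O)(=O)[C:8](C)=[CH2:4]>>CS(=O)(=O)[C@:8]1(C)[N:2]=[N:7][N:3](c2cccc(C#N)c2)[CH2:4]1`. In the substituted carbon at substituted nitrogen path, N3-C8 and N2-C4 form: `N#Cc1cccc([N:3]=[N+:7]=[N-:2])c1.CS(=O)(=O)[C:8](C)=[CH2:4]>>CS(=O)(=O)[C@@:8]1(C)[N:3](c2cccc(C#N)c2)[N:7]=[N:2][CH2:4]1`. On each side C4-C8 and N3-N7 drop to single bonds. Either way the drawn product is a ring of five atoms, with C4, C8, N2, N7 and N3 in it.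

What could tell the two apart before any calculation? The forecaster mistook N2 for the nucleophilic end of the azide and N3 for the electrophilic end, though in an azide the substituted nitrogen is the nucleophilic end and the terminal nitrogen the electrophilic one. It reasoned that the sulfone would draw density from C8 and leave C4 as the electrophilic terminus of the alkene. The forecaster argued that N2 should therefore bond to C4 and N3 to C8. The forecaster judged that bringing the aryl nitrogen to C8 would narrow that preference and that the supposed electronic match would outweigh it. The forecaster expected that the path joining N3 to C8 would have the lower barrier, and it guessed a size for the gap.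

Energies need a convention: the setting, unless another is named: electronic energy, ωB97M-V/def2-TZVP//B3LYP-D3(BJ)/def2-SVP, the gas phase, with a barrier measured from the separated molecules. On the two barriers, the blind forecast that the substituted carbon at substituted nitrogen path would have the lower barrier holds: the barrier in electronic energy above the separated molecules at ωB97M-V/def2-TZVP//B3LYP-D3(BJ)/def2-SVP in the gas phase on the substituted carbon at substituted nitrogen path, 17.4 kcal/mol, is lower than that on the substituted carbon at terminal nitrogen path, 18.5 kcal/mol. The blind forecast of 2.0 kcal/mol for the gap by which the substituted carbon at substituted nitrogen path would lie below the other, both barriers taken in electronic energy above the separated molecules at ωB97M-V/def2-TZVP//B3LYP-D3(BJ)/def2-SVP in the gas phase, came out 0.9 kcal/mol too large, which counts as a hit.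

What is the separation, stated by itself? Set side by side, the barrier in electronic energy above the separated molecules at ωB97M-V/def2-TZVP//B3LYP-D3(BJ)/def2-SVP in the gas phase of the substituted carbon at terminal nitrogen path lies 1.1 kcal/mol above that of the substituted carbon at substituted nitrogen path. Which path does the calculation favour? The substituted carbon at substituted nitrogen path is favoured over the substituted carbon at terminal nitrogen path, of the paths computed.

The barriers leave the shape of each saddle point open, and the reacting atoms form a ring of five atoms in both transition states. Lengths need a companion measure: by bond order is meant the Wiberg bond order in the IAO basis, at B3LYP-D3(BJ)/def2-SVP. What do the forming bonds look like on the substituted carbon at terminal nitrogen path? The optimised structure has 2.14 Å for N3-C4 and 2.19 Å for N2-C8 at the transition state of the substituted carbon at terminal nitrogen path. N3-C4 has covered 34% of the way to its product bond order, and N2-C8 has covered 32% of the way to its product bond order. Is either bond ahead there? N3-C4 and N2-C8 are about equally far along at the transition state of the substituted carbon at terminal nitrogen path.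

And the rival saddle point? N3-C8 at the transition state of the substituted carbon at substituted nitrogen path, 2.17 Å, is longer than N2-C4, 1.99 Å. N3-C8 has covered 32% of the way to its product bond order at the transition state of the substituted carbon at substituted nitrogen path, and N2-C4 has covered 45% of the way to its product bond order.

Where on the path do the two saddle points stand? The transition state is early in both paths.

What of the two products? The reaction energy in electronic energy between the separate, relaxed molecules of the two sides at ωB97M-V/def2-TZVP//B3LYP-D3(BJ)/def2-SVP in the gas phase on the substituted carbon at terminal nitrogen path, -32.8 kcal/mol, is lower than that on the substituted carbon at substituted nitrogen path, -30.2 kcal/mol.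

One check remains, on the method. The level used for the geometries has barriers of its own: the barrier in electronic energy above the separated molecules at B3LYP-D3(BJ)/def2-SVP in the gas phase on the substituted carbon at substituted nitrogen path, 9.0 kcal/mol, is lower than that on the substituted carbon at terminal nitrogen path, 11.7 kcal/mol.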